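Start at the reactant end of the path, where every bond is still as drawn, and take nothing on trust: `C[C:1]#[N+:8][N-:4]c1ccccc1.C[C:5]#[CH:3]>>C[c:1]1[n:8][n:4](-c2ccccc2)[c:5](C)[cH:3]1`. As drawn, from left to right, this step is a 1,3-dipolar cycloaddition of a nitrile imine to an alkyne. Check the left side atom by atom. C1 carries a methyl group and is joined to N8 by a triple bond. N8 bears the formal positive charge. N4, joined to N8, bears the formal negative charge and the phenyl group. In the second molecule C5 carries a methyl group, C3 carries a hydrogen, and a triple bond joins the two. The two ends of that triple bond are plainly different atoms, and the labels fix the pairing: C1 goes to the hydrogen-bearing C3, N4 to the methyl-bearing C5. Now the right side. The product as drawn holds a ring of five atoms. Going round it one meets C1, N8, N4, C5 and C3. Two bonds form, C1-C3 and N4-C5. N8 stays between C1 and N4, and the phenyl group stays on N4. C1-N8 and C3-C5, triple on the left, are ring bonds on the right. The drawing leaves open when each new bond appears and what it costs.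

Two terms come first. What follows is electronic energy at B3LYP-D3(BJ)/def2-SVP in the gas phase, with each barrier counted from the complex of the two partners, wherever nothing else is named. Likewise, by bond order is meant the Wiberg bond order in the IAO basis.

Where on the path does the transition state lie? The transition state lies at 16% of the stretch of the path in which the bonds change. How far is C1 from C3 at that spot, and N4 from C5? The point at 16% of the stretch of the path in which the bonds change has an electronic energy at B3LYP-D3(BJ)/def2-SVP in the gas phase of 10.8 kcal/mol above the complex of the two partners, with 2.27 Å for C1-C3 (bond order 0.23), 2.61 Å for N4-C5 (0.14).

A sceptic wants the height stated outright: how high is the barrier? The calculation puts the climb at a 10.8 kcal/mol barrier at B3LYP-D3(BJ)/def2-SVP in the gas phase, in electronic energy, above the complex of the two partners. Beside it stands a 13.0 kcal/mol barrier at ωB97M-V/def2-TZVP//B3LYP-D3(BJ)/def2-SVP in the gas phase, in electronic energy, above the complex of the two partners.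

How far have the forming bonds come at the transition state, taking the two as a pair? The two forming bonds have made 14% of their change in bond order at the transition state, on average: by that measure (under 40% early, over 60% late) it is early; where it lies on the way, in per cent of the stretch, is another measure. Do C1-C3 and N4-C5 change together, or one after the other? Along the path C1-C3 changes before N4-C5. At which places in the stretch, bond by bond? C1-C3 is half changed at 38% of the stretch of the path in which the bonds change, and N4-C5 is half changed at 59% of that stretch. Along the path the bonds change in one stage.

Stopping at the saddle point proves nothing about the ring: what have C1-C3 and N4-C5 reached towards the close of the stretch? The point at 98% of the stretch of the path in which the bonds change has an electronic energy at B3LYP-D3(BJ)/def2-SVP in the gas phase of 84.1 kcal/mol below the complex of the two partners, with 1.44 Å for C1-C3 (bond order 1.23), 1.47 Å for N4-C5 (1.13). The path goes on beyond the point at 98% of that stretch: the energy there is still 13.3 kcal/mol above the minimum at the product end of the path. Overall, the calculation gives a -97.4 kcal/mol reaction energy at B3LYP-D3(BJ)/def2-SVP in the gas phase, in electronic energy, between the minima at the two ends of the path.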